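In the reactant `C=C[CH2:6][CH2:7][N+:3](C)(C)[O-:2]`, a vinyl group sits on C6, and the neighbouring carbon C7 is bonded to N3, a nitrogen with a formal positive charge that also bears two methyl groups and O2, the oxygen with the formal negative charge. As drawn, the step reads `C=C[CH2:6][CH2:7][N+:3](C)(C)[O-:2]>>C=C[CH:6]=[CH2:7].C[N:3](C)[OH:2]`. As drawn, from left to right, this step is a Cope elimination. The left side holds one molecule, an amine oxide whose two formal charges cancel. The right side holds two molecules: the diene `C=C[CH:6]=[CH2:7]` and dimethylhydroxylamine `C[N:3](C)[OH:2]`, neither with a formal charge. On the product side, H6-O2 is new, and O2 is a neutral hydroxyl oxygen. H6-C6 and C7-N3 are gone: the hydrogen H6 belongs to C6 on the reactant side and to O2 on the product side, and the nitrogen N3 stands in the second product, apart from C7. C6-C7 rises to a double bond, directly joined to the double bond of the vinyl group.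

Both reaction energies are differences between the separate, relaxed molecules of the two sides, product side less reactant side; throughout this class one molecule becomes two; the level is B3LYP-D3(BJ)/def2-SVP in the gas phase, for geometries and harmonic frequencies too. In electronic energy the reaction energy is 1.7 kcal/mol, with zero-point energy -2.0 kcal/mol: this step's correction comes to -3.7 kcal/mol. The correction is a change in zero-point energy, the energy that every vibration keeps even at absolute zero: where one molecule splits, some of its vibrations turn into translation and rotation of the two parts, which takes from the product side's zero-point energy. Leaving the class aside and counting all 8,144 computed steps in which one molecule becomes two, none larger than 24 non-hydrogen atoms, the median of the corrections is -3.8 kcal/mol and four in five fall between -5.0 kcal/mol and -2.4 kcal/mol; for any such step of a class not counted here: take 3.8 kcal/mol off its electronic reaction energy; margin 1.4 kcal/mol. Narrowed to this class (66 counted steps) the median correction is -4.0 kcal/mol and four in five fall between -4.3 kcal/mol and -3.6 kcal/mol; the step told here stands inside that range. The reaction energy with zero-point energy of a further step of this class is estimated by its electronic reaction energy less 4.0 kcal/mol, the margin being 0.4 kcal/mol (how far that range reaches from its median); such a margin covers the correction alone and says nothing of how accurate either reaction energy is. On this step the coarser rule gives -2.1 kcal/mol against -2.0 kcal/mol computed: 0.1 kcal/mol apart, inside the coarser rule's margin of 1.4 kcal/mol. By the class's median, 1.7 kcal/mol less 4.0 kcal/mol, the estimate for this step is -2.3 kcal/mol: a gap of 0.3 kcal/mol to the computed -2.0 kcal/mol, inside the class's margin of 0.4 kcal/mol; here the coarser rule comes nearer.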